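Start with what is drawn and trust nothing else: `CC[N+:8](=[CH2:3])[O-:7].CC(C)/[CH:6]=[CH:9]\C>>CC[N:8]1[CH2:3][C@H:9](C)[C@H:6](C(C)C)[O:7]1`. On the left, C3 is a methylene end, doubly bonded to N8. N8 carries an ethyl group and is also bonded to O7; the formal charges are plus on N8 and minus on O7. In the alkene, C6 carries an isopropyl group and C9 a methyl group, and each of the two keeps one hydrogen. The two alkene carbons bear different groups, and the labels pair them one way: C3 with C9, O7 with C6.

Two bonds form, C3-C9 and O7-C6. C3-N8 drops to a single bond, and C9-C6 drops to a single bond. The product as drawn holds a five-membered ring. Walk round it from N8: C3, C9, C6, O7. The oxygen ends on C6, the carbon with the isopropyl group, and C3 ends on C9, the carbon with the methyl group. The ethyl group stays on N8. The drawing gives no energy and no distance; those have to be computed.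

The step drawn here, read from left to right, is a 1,3-dipolar cycloaddition of a nitrone to an alkene.

A name is only a name; the atoms must speak. What follows is electronic energy at B3LYP-D3(BJ)/def2-SVP in the gas phase, with each barrier counted from the complex of the two partners, wherever nothing else is named. This step's numbers are for its endo transition state, which lies above the exo one. Charges are IAO charges and bond orders are Wiberg bond orders in the IAO basis.

The pairs to watch are C3 with C9 and O7 with C6. What separates C3 from C9, and O7 from C6, at a point on the way up? 24% of the way along the stretch of the path in which the bonds change, the electronic energy at B3LYP-D3(BJ)/def2-SVP in the gas phase lies 11.0 kcal/mol above the complex of the two partners; C3-C9 measures 2.43 Å (bond order 0.15), O7-C6 measures 2.39 Å (0.13).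

Where, along that same stretch, does the transition state stand? The transition state comes at 46% of the stretch of the path in which the bonds change.

How high does it stand, then? In the calculation the saddle point carries a barrier of 15.2 kcal/mol at B3LYP-D3(BJ)/def2-SVP in the gas phase, in electronic energy, above the complex of the two partners. Beside it stands a barrier of 19.2 kcal/mol at ωB97M-V/def2-TZVP//B3LYP-D3(BJ)/def2-SVP in the gas phase, in electronic energy, above the complex of the two partners.

How far have the two new bonds come at the transition state, by bond order? The two forming bonds have made 38% of their change in bond order at the transition state, on average: by that measure (under 40% early, over 60% late) it is early; where it lies on the way, in per cent of the stretch, is another measure. The path has a single stage.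

What do C3-C9 and O7-C6 measure a step beyond the saddle point? 49% of the way along the stretch of the path in which the bonds change, the electronic energy at B3LYP-D3(BJ)/def2-SVP in the gas phase lies 15.0 kcal/mol above the complex of the two partners; C3-C9 measures 2.08 Å (bond order 0.48), O7-C6 measures 2.15 Å (0.37). From the point at 49% of that stretch the energy has 40.6 kcal/mol yet to fall to the minimum at the product end of the path. The calculation gives a reaction energy of -25.6 kcal/mol at B3LYP-D3(BJ)/def2-SVP in the gas phase, in electronic energy, between the minima at the two ends of the path.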